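In `C[C:2](=[CH:4]/N)/[CH:8]=[CH:5]/N>>C[C:2]1=[CH:8][CH:5](N)[CH:4]1N` an amino group sits on each end of the reacting chain, on C4 and on C5, and a methyl group sits on C2, the carbon next to C4. In this step, as in every member of its class, a carbon-carbon bond forms, a carbon-carbon single bond becomes a double bond and two carbon-carbon double bonds become single bonds; the members are steps that start from one molecule, all from a public data set and recomputed here. In the steps of one class the same bonds change and the same ones share an atom; the members have at most 10 non-hydrogen atoms. The reactant is an open-chain diene whose four reacting carbons run in the order C4, C2, C8, C5, with a double bond between C2 and C4, a second double bond between C8 and C5, and a single bond between C2 and C8. Its substitution is unsymmetrical: the inner carbon C2 bears the methyl group and no hydrogen, whereas the inner carbon C8 bears one hydrogen, and each outer carbon bears one hydrogen beside its amino group. Neither structure carries a formal charge. C4-C5 forms between the two ends of the chain. C2-C4 drops to a single bond, and C8-C5 drops to a single bond. C2-C8 rises to a double bond. The product is a cyclobutene, a ring of four carbon atoms, in which C4 and C5 are now saturated ring atoms, each bearing an amino group and a hydrogen. As drawn, the product assigns no configuration at C4 or C5. In this class one molecule passes through the saddle point; its barriers here are measured from the minimum at the reactant end of the path, at B3LYP-D3(BJ)/def2-SVP, gas phase, on that level's own geometries and harmonic frequencies. No vibration is ever at rest; what all of them keep at absolute zero is the zero-point energy, and its change enters the barrier. A correction of -1.7 kcal/mol leads from this step's barrier of 46.7 kcal/mol in electronic energy to 45.0 kcal/mol with zero-point energy. Among 344 steps of this class the correction runs from -1.8 kcal/mol to -0.8 kcal/mol in four cases of five, with -1.3 kcal/mol as its median; the step told here lies inside that range. With 1.3 kcal/mol taken off, the electronic barrier met the barrier with zero-point energy within 0.5 kcal/mol in at least four of five counted steps; the same serves for a further step of the class. On this step the rule predicts 45.4 kcal/mol, the calculation finds 45.0 kcal/mol, 0.4 kcal/mol away, inside the margin.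

How often such an estimate holds was counted on some computed cases of the class; for further cases it may hold less often.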